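All four paths start from the same two molecules, `C=CC[N+:9](=[CH2:8])[O-:2]` and `C=CC[CH:6]=[CH2:1]`. In the one, C8 is doubly bonded to N9, N9 bears the formal positive charge, and O2 is bonded to N9 and bears the formal negative charge; a three-carbon chain that ends in a double bond is attached to N9. In the other, C1 is the methylene end of a double bond and C6 is its inner carbon, and C6 bears a three-carbon chain that ends in a double bond of its own.

The paths share their main changes. C8 and O2 each bond to one carbon of the reacting double bond, C8-N9 drops to a single bond, C1-C6 drops to a single bond, and a five-membered ring closes that holds N9 and O2 next to each other. The double bonds at the ends of the two chains stay as drawn in every product. At the transition state of each path the reacting atoms form a ring of five atoms.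

The fork lies in which carbon goes where. In one pairing, C8-C1 and O2-C6 are the new bonds: the substituted carbon C6 ends at oxygen, as in `C=CC[N+:9](=[CH2:8])[O-:2].C=CC[CH:6]=[CH2:1]>>C=CC[N:9]1[CH2:8][CH2:1][C@H:6](CC=C)[O:2]1`, and the product is `C=CC[C@H:6]1[CH2:1][CH2:8][N:9](CC=C)[O:2]1`. In the other pairing, C8-C6 and O2-C1 are the new bonds: the substituted carbon C6 ends at carbon, as in `C=CC[N+:9](=[CH2:8])[O-:2].C=CC[CH:6]=[CH2:1]>>C=CC[N:9]1[CH2:8][C@H:6](CC=C)[CH2:1][O:2]1`, and the product is `C=CC[C@@H]1CON(CC=C)C1`. Each pairing goes by two names, endo and exo, with the same bonds and the same drawn product. Which pairing, and which of endo and exo, comes to which barrier? And what goes along with that barrier?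

As to terms, by bond order is meant the Wiberg bond order in the IAO basis, by charge the IAO charge, at B3LYP-D3(BJ)/def2-SVP. How far have the two new bonds come at each transition state? Take the two paths with C6 at oxygen. C8-C1 stands at 40% of its change in bond order at the transition state of the endo substituted carbon at oxygen path, and O2-C6 stands at 33% of its change in bond order. C8-C1 stands at 39% of its change in bond order at the transition state of the exo substituted carbon at oxygen path, and O2-C6 stands at 32% of its change in bond order.

The two paths with C6 at carbon have the other pair of new bonds. C8-C6 stands at 40% of its change in bond order at the transition state of the exo substituted carbon at carbon path, and O2-C1 stands at 36% of its change in bond order. C8-C6 stands at 42% of its change in bond order at the transition state of the endo substituted carbon at carbon path, and O2-C1 stands at 38% of its change in bond order. At the transition state of the endo substituted carbon at carbon path, C8-C6 and O2-C1 are about equally far along.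

Where on the way to the products do the four saddle points stand? The transition state is early in all four paths.

What charges do C1 and C6 carry at these saddle points? For C6 at oxygen, the calculation has a charge of -0.33 e on C1 at the transition state of the endo substituted carbon at oxygen path beside a charge of -0.06 e on C6. The exo counterpart shows a charge of -0.32 e on C1 at the transition state of the exo substituted carbon at oxygen path beside a charge of -0.07 e on C6. For C6 at carbon, the optimised structure has a charge of -0.16 e on C6 at the transition state of the exo substituted carbon at carbon path beside a charge of -0.23 e on C1. The endo counterpart shows a charge of -0.17 e on C6 at the transition state of the endo substituted carbon at carbon path beside a charge of -0.23 e on C1.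

How high does each transition state stand? Throughout, energies are given in electronic energy at ωB97M-V/def2-TZVP//B3LYP-D3(BJ)/def2-SVP in the gas phase, unless something else is named, and a barrier is counted from the separated molecules. The computed structures give a barrier of 12.6 kcal/mol in electronic energy above the separated molecules at ωB97M-V/def2-TZVP//B3LYP-D3(BJ)/def2-SVP in the gas phase on the endo substituted carbon at oxygen path. Beside it stands a barrier of 10.7 kcal/mol in electronic energy above the separated molecules at ωB97M-V/def2-TZVP//B3LYP-D3(BJ)/def2-SVP in the gas phase on the exo substituted carbon at oxygen path. Next comes a barrier of 13.1 kcal/mol in electronic energy above the separated molecules at ωB97M-V/def2-TZVP//B3LYP-D3(BJ)/def2-SVP in the gas phase on the exo substituted carbon at carbon path. Then comes a barrier of 14.0 kcal/mol in electronic energy above the separated molecules at ωB97M-V/def2-TZVP//B3LYP-D3(BJ)/def2-SVP in the gas phase on the endo substituted carbon at carbon path.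

What separates the two paths with C6 at oxygen? Here from the exo substituted carbon at oxygen path to the endo substituted carbon at oxygen path the barrier in electronic energy above the separated molecules at ωB97M-V/def2-TZVP//B3LYP-D3(BJ)/def2-SVP in the gas phase goes up by 1.9 kcal/mol, from 10.7 kcal/mol to 12.6 kcal/mol. The exo substituted carbon at oxygen path is favoured over the endo substituted carbon at oxygen path, of the paths computed.

And how do the two pairings of atoms stand side by side? In the calculation, the barrier in electronic energy above the separated molecules at ωB97M-V/def2-TZVP//B3LYP-D3(BJ)/def2-SVP in the gas phase on the exo substituted carbon at oxygen path, 10.7 kcal/mol, is lower than that on the exo substituted carbon at carbon path, 13.1 kcal/mol. The barrier in electronic energy above the separated molecules at ωB97M-V/def2-TZVP//B3LYP-D3(BJ)/def2-SVP in the gas phase on the exo substituted carbon at carbon path, 13.1 kcal/mol, and that on the endo substituted carbon at oxygen path, 12.6 kcal/mol, are about the same. Over all four paths there is a range of 3.3 kcal/mol between the lowest and the highest value of the barrier in electronic energy above the separated molecules at ωB97M-V/def2-TZVP//B3LYP-D3(BJ)/def2-SVP in the gas phase in the series. The lowest barrier in electronic energy above the separated molecules at ωB97M-V/def2-TZVP//B3LYP-D3(BJ)/def2-SVP in the gas phase in the series is 10.7 kcal/mol, on the exo substituted carbon at oxygen path.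

What reaction energy does each path come to? In rising order of the reaction energy in electronic energy between the separate, relaxed molecules of the two sides at ωB97M-V/def2-TZVP//B3LYP-D3(BJ)/def2-SVP in the gas phase: the exo substituted carbon at oxygen path, -37.8 kcal/mol, and the endo substituted carbon at oxygen path, -37.0 kcal/mol, about the same; the endo substituted carbon at carbon path, -34.6 kcal/mol, and the exo substituted carbon at carbon path, -34.6 kcal/mol, about the same.

Does the reaction energy go along with the barrier here?

Among the four paths, in every pair that differs in both, the lower barrier in electronic energy above the separated molecules at ωB97M-V/def2-TZVP//B3LYP-D3(BJ)/def2-SVP in the gas phase goes with the lower reaction energy between the separate, relaxed molecules of the two sides; in one further pair the barrier differs though the reaction energy does not.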